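`Br/[CH:8]=[CH:6]/[CH:5]=[CH2:4].CCC(=O)/[CH:3]=[CH:9]\C`

The bromine atom sits on C8, at one end of a chain of four carbons, C8, C6, C5 and C4, and the other end of that chain, C4, is a methylene end. In the partner molecule, the two carbons of the double bond each carry one group: the propanoyl group stands on C3 and a methyl group on C9. The step as drawn is `Br/[CH:8]=[CH:6]/[CH:5]=[CH2:4].CCC(=O)/[CH:3]=[CH:9]\C>>CCC(=O)[C@@H:3]1[C@@H:8](Br)[CH:6]=[CH:5][CH2:4][C@@H:9]1C`.

The step drawn here, read from left to right, is a Diels-Alder reaction.

Which bonds change in the drawing? The new bonds C4-C9 and C8-C3 close a six-membered ring in the product. C5-C6 rises to a double bond, while C4-C5, C6-C8 and C9-C3 each drop to a single bond. The bromine atom stays on C8, and C8 now stands next to C3, the ring carbon with the propanoyl group.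

Where was the saddle point found? The saddle point and the minima on both sides were optimised at B3LYP-D3(BJ)/def2-SVP in gas phase, and every other level named below is a single point on these optimised structures. At the saddle point the reacting atoms form a ring of six atoms. Its shape is exo, with the propanoyl group as the reference group, and s-cis for the carbonyl group on C3.

Two questions stay open: what does each single-point level do to the barrier, and what number stands at each level? Unless something else is named, an energy here is an electronic energy at B3LYP-D3(BJ)/def2-SVP in the gas phase and a barrier is counted from the separated molecules.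

What happens to the barrier with M06-2X/6-31G(d)? Set against B3LYP-D3(BJ)/def2-SVP, M06-2X/6-31G(d)//B3LYP-D3(BJ)/def2-SVP raises the barrier, counted from the separated molecules, by 2.5 kcal/mol; both barriers are in electronic energy in the gas phase.

And with ωB97X-D/def2-SVP, a new name for the functional and the same basis set as the geometry's own level? Set against B3LYP-D3(BJ)/def2-SVP, ωB97X-D/def2-SVP//B3LYP-D3(BJ)/def2-SVP raises the barrier, counted from the separated molecules, by 4.5 kcal/mol; both barriers are in electronic energy in the gas phase.

What does ωB97X-D/def2-TZVP do, with that functional kept and the basis set changed? Set against B3LYP-D3(BJ)/def2-SVP, ωB97X-D/def2-TZVP//B3LYP-D3(BJ)/def2-SVP raises the barrier, counted from the separated molecules, by 7.1 kcal/mol; both barriers are in electronic energy in the gas phase.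

What does the final single point do, with this basis set kept and the functional changed? Set against B3LYP-D3(BJ)/def2-SVP, ωB97M-V/def2-TZVP//B3LYP-D3(BJ)/def2-SVP raises the barrier, counted from the separated molecules, by 6.2 kcal/mol; both barriers are in electronic energy in the gas phase.

How high, then, is the barrier itself at each of these levels? The optimised structures start the list with a barrier that comes to 13.8 kcal/mol above the separated molecules, in electronic energy at B3LYP-D3(BJ)/def2-SVP in the gas phase. Next comes a barrier that comes to 16.3 kcal/mol above the separated molecules, in electronic energy at M06-2X/6-31G(d)//B3LYP-D3(BJ)/def2-SVP in the gas phase. The list continues with a barrier that comes to 18.3 kcal/mol above the separated molecules, in electronic energy at ωB97X-D/def2-SVP//B3LYP-D3(BJ)/def2-SVP in the gas phase. After that stands a barrier that comes to 20.9 kcal/mol above the separated molecules, in electronic energy at ωB97X-D/def2-TZVP//B3LYP-D3(BJ)/def2-SVP in the gas phase. The list closes with a barrier that comes to 20.0 kcal/mol above the separated molecules, in electronic energy at ωB97M-V/def2-TZVP//B3LYP-D3(BJ)/def2-SVP in the gas phase.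

What separates the two ends of the path, the starting molecules and the ring product? The calculation arrives at a -45.4 kcal/mol reaction energy between the separate, relaxed molecules of the two sides, in electronic energy at B3LYP-D3(BJ)/def2-SVP in the gas phase. Next comes a -51.8 kcal/mol reaction energy between the separate, relaxed molecules of the two sides, in electronic energy at M06-2X/6-31G(d)//B3LYP-D3(BJ)/def2-SVP in the gas phase. The list continues with a -52.5 kcal/mol reaction energy between the separate, relaxed molecules of the two sides, in electronic energy at ωB97X-D/def2-SVP//B3LYP-D3(BJ)/def2-SVP in the gas phase. After that stands a -46.0 kcal/mol reaction energy between the separate, relaxed molecules of the two sides, in electronic energy at ωB97X-D/def2-TZVP//B3LYP-D3(BJ)/def2-SVP in the gas phase. The list closes with a -47.8 kcal/mol reaction energy between the separate, relaxed molecules of the two sides, in electronic energy at ωB97M-V/def2-TZVP//B3LYP-D3(BJ)/def2-SVP in the gas phase.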